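Question: how high is the barrier of the step `Clc1cccc([C:5]([CH2:6][CH2:2][CH:4]=[CH2:3])=[CH2:9])c1>>Clc1cccc([C:5](=[CH2:6])[CH2:9][CH2:3][CH:4]=[CH2:2])c1`, and what does that figure depend on?

Read the drawn structures first. C5 carries the meta-chlorophenyl ring, the methylene end C9 by a double bond, and the methylene C6 by a single bond. C6 is joined to C2, C2 to C4, and C4 ends in the terminal methylene C3. In the step C3-C9 forms and C2-C6 breaks. C5-C9 drops to a single bond and C6-C5 rises to a double bond. C3-C4 drops to a single bond and C4-C2 rises to a double bond. The reacting atoms close a ring of six atoms at the transition state, in the boat shape. Reactant `C=CCCC(=C)c1cccc(Cl)c1` and product `C=CCCC(=C)c1cccc(Cl)c1` are the same compound with permuted labels.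

The forecaster reasoned that a product identical to the reactant should leave no energy difference between the two sides. For the barrier the forecaster thought of the unsubstituted hexadiene passing through a chair as the reference. It reasoned that the boat would cost extra through eclipsing of the two allyl-like parts and an antibonding contact between their central carbons. The aryl group on C5 was expected to take some of that back by delocalising radical-like character at that position. The forecaster judged the chlorine too remote to matter.

Now the energies need a convention: what follows is electronic energy at ωB97M-V/def2-TZVP on geometries from B3LYP-D3(BJ)/def2-SVP in the gas phase wherever nothing else is named, with each barrier counted from the reactant at its lowest located minimum. With that fixed, the saddle point stands at a 44.3 kcal/mol barrier in electronic energy above the reactant at its lowest located minimum at ωB97M-V/def2-TZVP//B3LYP-D3(BJ)/def2-SVP in the gas phase. On the height of the climb, the blind forecast of 37.0 kcal/mol for the barrier in electronic energy above the reactant at its lowest located minimum at ωB97M-V/def2-TZVP//B3LYP-D3(BJ)/def2-SVP in the gas phase came out 7.3 kcal/mol too low. The blind forecast of 0.0 kcal/mol for the reaction energy in electronic energy between the separate, relaxed molecules of the two sides at ωB97M-V/def2-TZVP//B3LYP-D3(BJ)/def2-SVP in the gas phase came out exactly right, which counts as a hit.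

Next comes the kind of energy. As to vibrations at rest, going from electronic energy to electronic energy with zero-point energy at B3LYP-D3(BJ)/def2-SVP in the gas phase lowers the barrier, counted from the reactant at its lowest located minimum, by 1.1 kcal/mol. Going from electronic energy to enthalpy at B3LYP-D3(BJ)/def2-SVP in the gas phase lowers the barrier, counted from the reactant at its lowest located minimum, by 1.6 kcal/mol. With the entropy term included, the calculation yields a 44.8 kcal/mol barrier in free energy (harmonic, 1 atm) above the reactant at its lowest located minimum at ωB97M-V/def2-TZVP//B3LYP-D3(BJ)/def2-SVP in the gas phase. The treatment of low modes after Grimme gives each vibration an entropy between that of a harmonic oscillator and that of a free rotor, closer to the rotor the softer the vibration, while zero-point energy and enthalpy stay harmonic. Treated this way, the step has a 44.2 kcal/mol barrier in free energy (low modes after Grimme, 1 atm) above the reactant at its lowest located minimum at ωB97M-V/def2-TZVP//B3LYP-D3(BJ)/def2-SVP in the gas phase. For the other standard state the result is a 44.2 kcal/mol barrier in free energy (low modes after Grimme, 1 M) above the reactant at its lowest located minimum at ωB97M-V/def2-TZVP//B3LYP-D3(BJ)/def2-SVP in the gas phase.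

The starting point of the count remains. Followed back from the saddle point, the path ends in a minimum of its own, and from there the calculation finds a 41.9 kcal/mol barrier in electronic energy above the minimum at the reactant end of the path at ωB97M-V/def2-TZVP//B3LYP-D3(BJ)/def2-SVP in the gas phase.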